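What sits on the atoms that react? The azide `N#Cc1cccc([N:3]=[N+:4]=[N-:9])c1` carries an aryl ring on N3, with a cyano group on that ring, and N9 is its open terminal nitrogen. The alkene `CO[C:2](C)=[CH2:7]` has a methylene end at C7, and C2 bears a methyl group and a methoxy group. The other alkene, `CC(=O)[C:2](C)=[CH2:7]`, differs in one group: an acetyl group stands on C2 in place of the methoxy group. The azide stays the same in both reactions. The reaction as drawn is `N#Cc1cccc([N:3]=[N+:4]=[N-:9])c1.CO[C:2](C)=[CH2:7]>>CO[C@@:2]1(C)[N:9]=[N:4][N:3](c2cccc(C#N)c2)[CH2:7]1`: N3-C7 forms, N9-C2 forms, and a five-membered ring closes. The one change stands directly on C2, an atom that gains a bond.

What should such a change do? The forecaster reasoned that the methoxy group would make C7 nucleophilic, and that this polarisation would run against the pairing of C7 with N3. It reasoned that the acetyl group would make C7 electrophilic, and that C7 would then pair well with N3. The forecaster argued that the conjugated carbonyl group would bring the frontier orbitals of the two molecules closer. The forecaster concluded that this electronic matching would dominate. It expected the acetyl member to have the lower barrier, by a definite gap that it guessed.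

The level is ωB97M-V/def2-TZVP//B3LYP-D3(BJ)/def2-SVP in the gas phase, the energies are given in electronic energy and a barrier is counted from the separated molecules, unless something else is named. On the order of the two members, the blind forecast that the acetyl member would have the lower barrier holds: the barrier in electronic energy above the separated molecules at ωB97M-V/def2-TZVP//B3LYP-D3(BJ)/def2-SVP in the gas phase for the acetyl member, 18.2 kcal/mol, is lower than that for the methoxy member, 26.5 kcal/mol. That leaves the size of the gap: how wide is it? The barrier in electronic energy above the separated molecules at ωB97M-V/def2-TZVP//B3LYP-D3(BJ)/def2-SVP in the gas phase of the methoxy member lies 8.3 kcal/mol above that of the acetyl member. The blind forecast of 3.0 kcal/mol for the gap by which the acetyl member would lie below the other, both barriers taken in electronic energy above the separated molecules at ωB97M-V/def2-TZVP//B3LYP-D3(BJ)/def2-SVP in the gas phase, came out 5.3 kcal/mol too small.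

Next come the structures behind those energies. What does each transition state look like, one bond at a time? The changed group stands on C2, and the bond to ask about is N9-C2: how long is it in each member? N9-C2 at the transition state of the acetyl member, 2.24 Å, is longer than that bond at the transition state of the methoxy member, 2.18 Å. What of the other new bond, N3-C7, whose carbon is the neighbour of C2? N3-C7 at the transition state of the methoxy member, 2.15 Å, is longer than that bond at the transition state of the acetyl member, 2.09 Å. The two lengths can also be read inside a single member. For the acetyl member, N3-C7 at the transition state of the acetyl member, 2.09 Å, is shorter than N9-C2, 2.24 Å. The methoxy member shows N3-C7 at 2.15 Å and N9-C2 at 2.18 Å at the transition state of the methoxy member.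

Lengths alone leave open how far each bond has come, and a second measure is needed. Bond orders are Wiberg bond orders in the IAO basis, at B3LYP-D3(BJ)/def2-SVP. On that measure, the two members are about the same in the share of its change in bond order that N3-C7 has made and the share of its change in bond order that N9-C2 has made, all at the transition state. Where on the path do the two saddle points stand? The transition state is early in both members.

Where does the step end, once the ring is closed? The reaction energy in electronic energy between the separate, relaxed molecules of the two sides at ωB97M-V/def2-TZVP//B3LYP-D3(BJ)/def2-SVP in the gas phase for the acetyl member, -30.7 kcal/mol, is lower than that for the methoxy member, -28.9 kcal/mol.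

One last question: how far does the gap hang on the level of the energies? The barrier in electronic energy above the separated molecules at B3LYP-D3(BJ)/def2-SVP in the gas phase for the methoxy member, 19.3 kcal/mol, is higher than that for the acetyl member, 11.7 kcal/mol.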